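The question is how high the barrier of the step `C[CH2:2][C:4](C)(O)[O:5][CH:6](C)C>>C[C:6](C)=[O+:5][C-:4](C)O.C[CH3:2]` stands, and how far that number differs from one level of theory to another.

The bonds to be made and broken are these: C2-H6 forms, C4-C2 breaks and C6-H6 breaks. In the reactant, C4 carries a methyl group, a hydroxyl group, O5 and an ethyl group whose methylene carbon is C2. O5 links C4 to C6, and C6 carries two methyl groups and H6. H6 moves from C6 to C2, and the ethyl group departs from C4 as ethane, all in the same step. One molecule thus gives two. The partner of ethane is drawn with a formal positive charge on O5 and a formal negative charge on C4, and C4 still bears its methyl and hydroxyl groups.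

The calculation located the saddle point and the minima on both sides at B3LYP-D3(BJ)/def2-SVP in the gas phase. The two other levels are single points on those structures. What does the geometry's own level give for the barrier and for the reaction energy? What do the two single-point levels give for this saddle point, and by how much does each stand apart from the geometry's own level?

Unless something else is named, an energy here is an electronic energy at B3LYP-D3(BJ)/def2-SVP in the gas phase, and a barrier is counted from the minimum at the reactant end of the path. The optimised structures give a barrier in electronic energy above the minimum at the reactant end of the path at B3LYP-D3(BJ)/def2-SVP in the gas phase that comes to 81.7 kcal/mol. For the whole step the calculation finds a reaction energy of 62.3 kcal/mol in electronic energy between the minima at the two ends of the path at B3LYP-D3(BJ)/def2-SVP in the gas phase.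

Now take the two single-point levels. The first yields a barrier in electronic energy above the minimum at the reactant end of the path at M06-2X/def2-TZVP//B3LYP-D3(BJ)/def2-SVP in the gas phase that comes to 93.3 kcal/mol. For the whole step it yields a reaction energy of 73.4 kcal/mol in electronic energy between the minima at the two ends of the path at M06-2X/def2-TZVP//B3LYP-D3(BJ)/def2-SVP in the gas phase. Set against B3LYP-D3(BJ)/def2-SVP, M06-2X/def2-TZVP//B3LYP-D3(BJ)/def2-SVP raises the barrier, counted from the minimum at the reactant end of the path, by 11.6 kcal/mol, both in electronic energy in the gas phase.

The second single-point level yields a barrier in electronic energy above the minimum at the reactant end of the path at ωB97M-V/def2-TZVP//B3LYP-D3(BJ)/def2-SVP in the gas phase that comes to 92.8 kcal/mol. Across the whole step it yields a reaction energy of 73.7 kcal/mol in electronic energy between the minima at the two ends of the path at ωB97M-V/def2-TZVP//B3LYP-D3(BJ)/def2-SVP in the gas phase. Set against B3LYP-D3(BJ)/def2-SVP, ωB97M-V/def2-TZVP//B3LYP-D3(BJ)/def2-SVP raises the barrier, counted from the minimum at the reactant end of the path, by 11.1 kcal/mol, both in electronic energy in the gas phase.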